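`C/[CH:3]=[N+:7](/C)[O-:9].CO[CH:6]=[CH2:5]`

Five atoms make up the ring in which the bonds change: C3, N7, O9, C6 and C5. Nothing here is taken on trust. The drawing comes first: `C/[CH:3]=[N+:7](/C)[O-:9].CO[CH:6]=[CH2:5]>>CO[C@H:6]1[O:9][N:7](C)[C@@H:3](C)[CH2:5]1`.

As drawn, from left to right, this step is a 1,3-dipolar cycloaddition of a nitrone to an alkene.

Read the left side atom by atom. C3 carries a methyl group and a hydrogen and stands double-bonded to N7. N7 carries the second methyl group and the formal positive charge. O9 is bonded to N7 alone and carries the formal negative charge. On the other partner, C6 carries the methoxy group and a hydrogen, and C5 is the methylene end, double-bonded to C6. On the right side C3 is bonded to C5 and O9 to C6, and the ring closes: C3, C5, C6, O9, N7 and back to C3. Two bonds form, C3-C5 and O9-C6. C3-N7 drops to a single bond, and C5-C6 drops to a single bond. The methyl groups and the methoxy group carry over unchanged in the drawing. This transition state is exo.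

A drawing shows which bonds change. Heights and places on the path have to come from the calculation. Terms come first: the level is B3LYP-D3(BJ)/def2-SVP in the gas phase, the energies are given in electronic energy and a barrier is counted from the complex of the two partners, unless something else is named. Bond orders are Wiberg bond orders in the IAO basis.

A sceptic asks for distances. Take the atoms C3 and C5, and O9 and C6: how far apart do they stand? 25% into the stretch of the path in which the bonds change, the electronic energy at B3LYP-D3(BJ)/def2-SVP in the gas phase stands at 12.2 kcal/mol above the complex of the two partners; C3-C5 is 2.37 Å long (bond order 0.19), O9-C6 is 2.38 Å long (0.15).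

Where, then, does the transition state lie? The transition state is reached at 41% of the stretch of the path in which the bonds change. How high is that saddle point? The calculation puts the climb at a barrier of 14.9 kcal/mol at B3LYP-D3(BJ)/def2-SVP in the gas phase, in electronic energy, above the complex of the two partners. Beside it stands a barrier of 18.1 kcal/mol at ωB97M-V/def2-TZVP//B3LYP-D3(BJ)/def2-SVP in the gas phase, in electronic energy, above the complex of the two partners. How far have the two forming bonds changed there? At the transition state the two forming bonds stand, on average, at 35% of their change in bond order; under 40% counts as early and over 60% as late, so it is early; the per cent of the stretch measures something else, the place on the way. The path runs in one stage.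

Back to C3 and C5, and O9 and C6, past the saddle point: how long are those contacts now, and what are their bond orders? 74% into the stretch of the path in which the bonds change, the electronic energy at B3LYP-D3(BJ)/def2-SVP in the gas phase stands at 2.5 kcal/mol below the complex of the two partners; C3-C5 is 1.67 Å long (bond order 0.88), O9-C6 is 1.90 Å long (0.62).

From the point at 74% of that stretch the energy has 22.1 kcal/mol yet to fall to the minimum at the product end of the path. The step comes out with a reaction energy of -24.6 kcal/mol at B3LYP-D3(BJ)/def2-SVP in the gas phase, in electronic energy, between the minima at the two ends of the path.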